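The part to watch is the single bond joining two benzene rings, in each of the two compounds I want to talk through with you. The first is `c1(c[c:4]([Cl:2])[c:8]([cH:5]c1)-[c:7]1[c:3]2O[C@H](Cc2cc([cH:1]1)F)CNC)Cl`, compound P, where that bond is C8-C7. The second is `c1(C2CCN(CC2)C(C)C)cc2[c:11]([cH:12]cc(n2-c2c(cccc2Cl)Cl)=O)[c:17](-[c:10]2[cH:9]ccc[c:14]2[Cl:13])[cH:16]1`, compound Q, where that bond is C10-C17. Each shows a biaryl-type turn through the plane. Both bonds have a chlorine-bearing benzene ring on one side and, on the other, a benzene ring fused to a second ring. Behind both geometries and energies stands a neural network potential named OrbMol v2. What differs at the bond is that second ring. In compound P it has five members, with its oxygen attached at C3 and a methylaminomethyl chain on its far side. In compound Q it has six members and holds a nitrogen and a carbonyl, and C11 sits beside a ring carbon carrying H12. The turning ring of compound P has a second chlorine opposite C8, and a fluorine lies one atom beyond C1. The turning ring of compound Q has one chlorine only, while a piperidine with an isopropyl group on its nitrogen lies one atom beyond C16, and a dichlorophenyl group sits on the ring nitrogen.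

Start with compound P. Next to the axis of compound P, C4 bears a chlorine, C5 bears a hydrogen, C3 belongs to a fused ring and C1 bears a hydrogen. In the flat form of compound P C4 lines up with C1, and C5 with C3. The twist of one ring against the other of compound P moves from about 55° through 0° in the transition structure to about 60°. Where C4 of compound P passes C1, the nearest approach is Cl2···H1 at 2.26 Å. Now to the energy of that passage. Barriers count from the starting minimum, in gas-phase electronic energy. Compound P makes a climb of 8.9 kcal/mol to the saddle point for compound P. Each barrier comes from one starting conformer only. The end minus the start of compound P comes to 0.2 kcal/mol, and the two count as level.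

Compound Q sets up the same kind of passage with different neighbours. Of the four atoms beside the axis of compound Q, C14 bears a chlorine, C9 bears a hydrogen, C11 belongs to a fused ring and C16 bears a hydrogen. In the flat form of compound Q C14 lines up with C16, and C9 with C11. The twist about C10-C17 of compound Q is about 75° in the first minimum, 11° at the saddle and about 75° in the second minimum. The torsion angle C14-C10-C17-C11 of compound Q is 165° at the saddle point. Where C14 of compound Q passes C16, Cl13···H16 closes to 2.26 Å at the transition state. The fused ring reaches into the turn through H12, one atom beyond C11. Where C9 of compound Q passes C11, H9···H12 closes to 1.69 Å in the transition state. The angle C10-C17-C16 of compound Q reads 119° in the transition state, against 120° in the first minimum and 120° in the second minimum. C10-C17 of compound Q is 1.49 Å in the first minimum, 1.51 Å at the saddle and 1.49 Å in the second minimum. Compound Q answers with a barrier of 24.1 kcal/mol for compound Q. End minus start of compound Q comes to 0.3 kcal/mol, and the two count as level.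

A single way over the top was located for each molecule, and others may exist. Keep that in mind as you read the pair side by side. The potential approximates ωB97M-V with def2-TZVPD. Now set the two figures against each other. Compound Q has the higher barrier, 15.2 kcal/mol above that of compound P. Look again at the five-membered ring of one and the six-membered ring of the other, and at the groups each carries. These are different molecules, so a gap in barrier need not come from the axis alone.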